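Exam question: for the step `Br[C:6]([CH:1]=[CH2:5])=[CH2:7].COC(=O)C[CH:2]=[O:8]>>COC(=O)C[C@H:2]1[CH2:5][CH:1]=[C:6](Br)[CH2:7][O:8]1`, what has to happen to the bonds, and how far does the barrier differ from level to level when the structures are optimised at one level alone?

Two bonds have to be made, C5-C2 and C7-O8, and none has to be broken outright. In the diene `[CH2:5]=[CH:1][C:6](=[CH2:7])Br`, C5 is the methylene end of the vinyl group, and C7 is the methylene end on the bromine-bearing carbon C6. In `COC(=O)C[CH:2]=[O:8]`, C2 is the aldehyde carbon and O8 its oxygen, and a methylene group links C2 to the ester group. C5 forms a new bond to C2, and C7 forms a new bond to O8. C5-C1, C6-C7 and C2-O8 each drop to a single bond, and C1-C6 rises to a double bond. The bromine stays on C6, and the ring that closes has six members: O8, C2, C5, C1, C6 and C7. The step drawn here, read from left to right, is a hetero-Diels-Alder reaction of a diene with a heterodienophile.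

The saddle point of this step is endo, with the reacting atoms in a ring of six atoms. It was optimised at B3LYP-D3(BJ)/def2-SVP, and so were the minima on both sides. The other two levels, M06-2X/6-31G(d) and ωB97X-D/def2-SVP, are single points on those geometries. Three questions are open. What does going to each of these two levels do to the barrier? How high is the barrier at each level? What reaction energy comes out at each?

What follows is electronic energy at B3LYP-D3(BJ)/def2-SVP in the gas phase, with each barrier counted from the separated molecules, wherever nothing else is named. Taking the levels in turn, the calculation finds that going from B3LYP-D3(BJ)/def2-SVP to M06-2X/6-31G(d)//B3LYP-D3(BJ)/def2-SVP, in electronic energy in the gas phase, raises the barrier, counted from the separated molecules, by 2.0 kcal/mol. For the remaining level, going from B3LYP-D3(BJ)/def2-SVP to ωB97X-D/def2-SVP//B3LYP-D3(BJ)/def2-SVP, in electronic energy in the gas phase, raises the barrier, counted from the separated molecules, by 3.4 kcal/mol.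

Now the barriers themselves. The endo saddle point of this step stands at an 18.1 kcal/mol barrier above the separated molecules, in electronic energy at B3LYP-D3(BJ)/def2-SVP in the gas phase. The same saddle point carries a 20.1 kcal/mol barrier above the separated molecules, in electronic energy at M06-2X/6-31G(d)//B3LYP-D3(BJ)/def2-SVP in the gas phase. Its third value is a 21.5 kcal/mol barrier above the separated molecules, in electronic energy at ωB97X-D/def2-SVP//B3LYP-D3(BJ)/def2-SVP in the gas phase.

The other end of the path is the ring product `COC(=O)C[C@H]1CC=C(Br)CO1`. Reaching it comes with a reaction energy that comes to -30.3 kcal/mol between the separate, relaxed molecules of the two sides, in electronic energy at B3LYP-D3(BJ)/def2-SVP in the gas phase. The next value for this step is a reaction energy that comes to -37.1 kcal/mol between the separate, relaxed molecules of the two sides, in electronic energy at M06-2X/6-31G(d)//B3LYP-D3(BJ)/def2-SVP in the gas phase. The third value is a reaction energy that comes to -35.9 kcal/mol between the separate, relaxed molecules of the two sides, in electronic energy at ωB97X-D/def2-SVP//B3LYP-D3(BJ)/def2-SVP in the gas phase.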